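`C[N:3]([SiH3:4])[C:2](c1ccc(F)cc1)=[O:1]`

What happens to the silyl shift from nitrogen to oxygen when the hydrogen on C2 is replaced by a 4-fluorophenyl ring?

Good question; let us begin with the drawings and leave the energies for later. Here is the 4-fluorophenyl member: `C[N:3]([SiH3:4])[C:2](c1ccc(F)cc1)=[O:1]>>C/[N:3]=[C:2](\c1ccc(F)cc1)[O:1][SiH3:4]`. And here is the hydrogen member: `C[N:3]([SiH3:4])[CH:2]=[O:1]>>C/[N:3]=[CH:2]/[O:1][SiH3:4]`. In both, N3 carries a methyl group and the silyl group, and C2 is bonded to N3 and doubly to O1. Reading across each arrow, Si4-O1 forms and Si4-N3 breaks, while N3-C2 rises to a double bond and C2-O1 drops to a single bond.

Now look at where the change sits. The two reactions differ in the group on C2. That atom makes and breaks no bond to silicon, but it is bonded directly to N3 and O1, the two atoms that trade the silyl group. The changed group therefore stands next to the reacting atoms.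

What could one foresee from the structures alone? The forecaster reasoned that the hydrogen on C2 would leave the nitrogen lone pair delocalised into the carbonyl. It expected that breaking Si4-N3 there would disturb an intact amide. The forecaster reasoned that the ring would compete with that lone pair for the carbonyl. It thought the ring would also press against the methyl and silyl groups on N3. The twisting should then raise the reactant relative to the transition state. The ring should also stabilise the imine character developing at C2 by conjugation, and the fluorine should change this very little. The forecaster concluded that the 4-fluorophenyl member would have the lower barrier, and it guessed a figure for the gap between the two.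

The level is ωB97M-V/def2-TZVP//B3LYP-D3(BJ)/def2-SVP in the gas phase and the energies are given in electronic energy, unless something else is named; a barrier is counted from the reactant at its lowest located minimum. The blind forecast that the 4-fluorophenyl member would have the lower barrier holds: the barrier in electronic energy above the reactant at its lowest located minimum at ωB97M-V/def2-TZVP//B3LYP-D3(BJ)/def2-SVP in the gas phase for the 4-fluorophenyl member, 9.8 kcal/mol, is lower than that for the hydrogen member, 13.9 kcal/mol. As for the size of the effect, the blind forecast of 2.0 kcal/mol for the gap by which the 4-fluorophenyl member would lie below the other, both barriers taken in electronic energy above the reactant at its lowest located minimum at ωB97M-V/def2-TZVP//B3LYP-D3(BJ)/def2-SVP in the gas phase, came out 2.1 kcal/mol too small. Set side by side, the barrier in electronic energy above the reactant at its lowest located minimum at ωB97M-V/def2-TZVP//B3LYP-D3(BJ)/def2-SVP in the gas phase of the 4-fluorophenyl member lies 4.1 kcal/mol below that of the hydrogen member.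

Now to the transition state of each member. The new bond reaches O1, a neighbour of C2, the atom bearing the changed group. The bond to inspect is therefore Si4-O1. The 4-fluorophenyl member has Si4-O1 at 1.92 Å at the transition state of the 4-fluorophenyl member, and the hydrogen member has Si4-O1 at 1.95 Å at the transition state of the hydrogen member. The breaking bond, Si4-N3, is the other one to ask about, along with how evenly the two bonds change. The bond orders are of Wiberg's kind, in the IAO basis, at B3LYP-D3(BJ)/def2-SVP. The two members are about the same in the Si4-N3 distance, the mean share of their change in bond order that the two forming and breaking bonds have made and the synchronicity, all at the transition state. The transition state is central in both members.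

Where does the path end? The step leads to `C/N=C(/O[SiH3])c1ccc(F)cc1` in the 4-fluorophenyl member and to `C/N=C/O[SiH3]` in the hydrogen member. The reaction energy in electronic energy between the separate, relaxed molecules of the two sides at ωB97M-V/def2-TZVP//B3LYP-D3(BJ)/def2-SVP in the gas phase for the hydrogen member, 2.6 kcal/mol, and that for the 4-fluorophenyl member, 3.1 kcal/mol, are about the same. A second pair of barriers closes the comparison: the barrier in electronic energy above the reactant at its lowest located minimum at B3LYP-D3(BJ)/def2-SVP in the gas phase for the hydrogen member, 16.5 kcal/mol, is higher than that for the 4-fluorophenyl member, 11.5 kcal/mol.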